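Look at the board and read the groups: `FC(F)[CH2:9][OH:8].N#CC[N:1]=[CH2:4]>>FC(F)[CH:9]=[O:8].N#CC[NH:1][CH3:4]`. On the left, C9 carries O8 with its hydrogen H8, the hydrogen H9 and a difluoromethyl group. In the other molecule, N1 is double-bonded to C4, a methylene end, and N1 also carries a cyanomethyl group. What has to change? Compare the two sides, and you see the former H8 on N1 and the former H9 on C4. Two bonds form, H9-C4 and H8-N1, and two break, H9-C9 and O8-H8. C9-O8 rises to a double bond, and C4-N1 drops to a single bond. As drawn, from left to right, this step is an uncatalysed transfer of two hydrogens from an alcohol to an imine.

Where was the saddle point of this step found? The saddle point and the minima on both sides were optimised at B3LYP-D3(BJ)/def2-SVP, and every other level you meet today is a single point on those geometries. How high is the barrier at that level? How far does the number differ at the others? And what becomes of the reaction energy? The level is B3LYP-D3(BJ)/def2-SVP in the gas phase, the energies are given in electronic energy and a barrier is counted from the separated molecules, unless something else is named.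

Take the shifts now, and begin with the two levels that share a basis set. In electronic energy in the gas phase, the change from B3LYP-D3(BJ)/def2-SVP to B3LYP/6-31G(d)//B3LYP-D3(BJ)/def2-SVP raises the barrier, counted from the separated molecules, by 8.3 kcal/mol. For the second of the two, in electronic energy in the gas phase, the change from B3LYP-D3(BJ)/def2-SVP to B3LYP-D3(BJ)/6-31G(d)//B3LYP-D3(BJ)/def2-SVP raises the barrier, counted from the separated molecules, by 2.4 kcal/mol. Now keep the functional of the geometry's own level and change its basis set. In electronic energy in the gas phase, the change from B3LYP-D3(BJ)/def2-SVP to B3LYP-D3(BJ)/def2-TZVP//B3LYP-D3(BJ)/def2-SVP raises the barrier, counted from the separated molecules, by 6.6 kcal/mol. The remaining level changes functional and basis set both. In electronic energy in the gas phase, the change from B3LYP-D3(BJ)/def2-SVP to ωB97X-D/6-311+G(d,p)//B3LYP-D3(BJ)/def2-SVP raises the barrier, counted from the separated molecules, by 9.5 kcal/mol.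

What are the barriers themselves? Here you have them, with the geometry's own level at the head: one set of structures, the saddle point and the minima on both sides as optimised at B3LYP-D3(BJ)/def2-SVP, gives a barrier in electronic energy above the separated molecules in the gas phase of 18.3 kcal/mol at B3LYP-D3(BJ)/def2-SVP, 26.6 kcal/mol at B3LYP/6-31G(d), 20.7 kcal/mol at B3LYP-D3(BJ)/6-31G(d), 24.9 kcal/mol at B3LYP-D3(BJ)/def2-TZVP and 27.8 kcal/mol at ωB97X-D/6-311+G(d,p).

Now turn to the two sides of the step, and take the levels in the same order. The calculation finds a reaction energy that comes to -2.8 kcal/mol in electronic energy between the separate, relaxed molecules of the two sides at B3LYP-D3(BJ)/def2-SVP in the gas phase. Next comes a reaction energy that comes to -3.4 kcal/mol in electronic energy between the separate, relaxed molecules of the two sides at B3LYP/6-31G(d)//B3LYP-D3(BJ)/def2-SVP in the gas phase, and then a reaction energy that comes to -3.4 kcal/mol in electronic energy between the separate, relaxed molecules of the two sides at B3LYP-D3(BJ)/6-31G(d)//B3LYP-D3(BJ)/def2-SVP in the gas phase. The basis set of the third single point brings a reaction energy that comes to -1.3 kcal/mol in electronic energy between the separate, relaxed molecules of the two sides at B3LYP-D3(BJ)/def2-TZVP//B3LYP-D3(BJ)/def2-SVP in the gas phase. Closing the series, you have a reaction energy that comes to -2.2 kcal/mol in electronic energy between the separate, relaxed molecules of the two sides at ωB97X-D/6-311+G(d,p)//B3LYP-D3(BJ)/def2-SVP in the gas phase.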